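What sits on the reacting atoms? In the nitrone `C/[N+:1]([O-:7])=[CH:5]/c1cccc(Cl)c1`, N1 carries a methyl group and O7, while C5 carries one hydrogen and a phenyl ring with chlorine at its meta position. In the alkyne `FC[C:6]#[CH:8]`, C8 carries one hydrogen and C6 carries the fluoromethyl group.

Which bonds change? The step as drawn is `C/[N+:1]([O-:7])=[CH:5]/c1cccc(Cl)c1.FC[C:6]#[CH:8]>>C[N:1]1[O:7][C:6](CF)=[CH:8][C@H:5]1c1cccc(Cl)c1`. C5-C8 forms, and O7-C6 forms. C5-N1 drops to a single bond, and C8-C6 is drawn triple on the left and double on the right. The product `CN1OC(CF)=C[C@H]1c1cccc(Cl)c1` holds a ring of five atoms.

The step drawn here, read from left to right, is a 1,3-dipolar cycloaddition of a nitrone to an alkyne.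

How high should the barrier be, from the structures alone? The forecaster reasoned that the step would be concerted and roughly synchronous. It expected conjugation with the aryl ring to stabilise the nitrone and to make giving up its delocalisation a little costlier. It expected the meta chlorine to have small effect. The forecaster judged that the fluoromethyl group would activate the alkyne only modestly.

And how much heat should the step give out? The forecaster reasoned that turning a triple bond and the nitrone double bond into two single bonds and a ring double bond would release plenty of it. It thought an alkyne should give more heat than an alkene because the ring would keep a strong pi bond. It expected the lost conjugation of nitrone and aryl ring to temper this somewhat.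

What does the calculation give for the barrier? Unless the sentence names something else, read every energy as electronic energy at ωB97M-V/def2-TZVP on geometries from B3LYP-D3(BJ)/def2-SVP in the gas phase and every barrier as measured from the separated molecules. The saddle point lies at a barrier of 12.3 kcal/mol above the separated molecules, in electronic energy at ωB97M-V/def2-TZVP//B3LYP-D3(BJ)/def2-SVP in the gas phase.

The blind forecast of 16.0 kcal/mol for the barrier in electronic energy above the separated molecules at ωB97M-V/def2-TZVP//B3LYP-D3(BJ)/def2-SVP in the gas phase proved 3.7 kcal/mol too high.

How does that figure move when only the level of theory changes? With the saddle point and the minima on both sides kept as optimised at B3LYP-D3(BJ)/def2-SVP, the barrier in electronic energy above the separated molecules in the gas phase comes to 8.3 kcal/mol at B3LYP-D3(BJ)/def2-SVP, 15.0 kcal/mol at B3LYP/6-31G(d), 9.3 kcal/mol at M06-2X/6-31G(d), 14.2 kcal/mol at M06-2X/def2-TZVP and 12.3 kcal/mol at ωB97M-V/def2-TZVP.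

And against the level that supplied the geometries? Here, from B3LYP-D3(BJ)/def2-SVP to B3LYP/6-31G(d)//B3LYP-D3(BJ)/def2-SVP the barrier, counted from the separated molecules, rises by 6.7 kcal/mol; both barriers are in electronic energy in the gas phase. Likewise, from B3LYP-D3(BJ)/def2-SVP to M06-2X/def2-TZVP//B3LYP-D3(BJ)/def2-SVP the barrier, counted from the separated molecules, rises by 5.9 kcal/mol; both barriers are in electronic energy in the gas phase.

Where does the step lead? The computed path ends at a reaction energy that comes to -42.7 kcal/mol between the minima at the two ends of the path, in electronic energy at ωB97M-V/def2-TZVP//B3LYP-D3(BJ)/def2-SVP in the gas phase. Beside it stands a reaction energy that comes to -37.4 kcal/mol between the minima at the two ends of the path, in electronic energy at B3LYP-D3(BJ)/def2-SVP in the gas phase. Also computed is a reaction energy that comes to -49.1 kcal/mol between the separate, relaxed molecules of the two sides, in electronic energy at ωB97M-V/def2-TZVP//B3LYP-D3(BJ)/def2-SVP in the gas phase.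

The blind forecast of -36.0 kcal/mol for the reaction energy in electronic energy between the separate, relaxed molecules of the two sides at ωB97M-V/def2-TZVP//B3LYP-D3(BJ)/def2-SVP in the gas phase proved 13.1 kcal/mol too high.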